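`C[C:7](=[O:8])[C@@H:5](c1ccncc1)[SiH3:2]>>C/[C:7]([O:8][SiH3:2])=[CH:5]\c1ccncc1`

`COC(OC)[C@H:5]([SiH3:2])[C:7](C)=[O:8]>>COC(OC)/[CH:5]=[C:7](\C)[O:8][SiH3:2]`

As drawn, from left to right, either reaction is a 1,3-shift of a silyl group from carbon to oxygen.

In the 4-pyridyl member and the dimethoxymethyl member alike, the reactant is a methyl ketone with a silyl group on the carbon next to the carbonyl. C7 is the carbonyl carbon, bearing the methyl group and double-bonded to O8. C5 is its neighbour, a stereocentre bearing one hydrogen, the silyl silicon Si2 and one further group. Si2-O8 forms and Si2-C5 breaks. In the same step, C7-O8 drops to a single bond and C5-C7 rises to a double bond. The one group that differs is the substituent on C5. In the 4-pyridyl member it is a pyridine ring, bound to C5 through the ring carbon opposite the ring nitrogen. In the dimethoxymethyl member it is a single carbon bearing two methoxy groups and a hydrogen. In each case this group sits directly on a reacting atom: C5 is the carbon that parts from Si2 and becomes an alkene carbon. Each product is a silyl enol ether, with the silyl group on O8 and the varied group on the alkene carbon C5.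

Two barriers that lie 1.0 kcal/mol or less apart count as too close to call; one set of geometries, from the gas phase, serves both media; both members' barriers are counted from the reactant at its lowest located minimum; every barrier below is an electronic energy at B3LYP-D3(BJ)/def2-SVP.

The barriers in the gas phase are 26.4 kcal/mol for the 4-pyridyl member and 31.1 kcal/mol for the dimethoxymethyl member; the 4-pyridyl member's is the lower by 4.7 kcal/mol.

In a conductor-like polarizable continuum model of toluene one finds a barrier of 26.2 kcal/mol for the 4-pyridyl member and of 30.7 kcal/mol for the dimethoxymethyl member: the two lie 4.5 kcal/mol apart, and the 4-pyridyl member has the lower barrier.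

Between the gas phase and the conductor-like model of toluene the two barriers move by -0.2 kcal/mol (the 4-pyridyl member) and -0.4 kcal/mol (the dimethoxymethyl member); taken as the dimethoxymethyl member's barrier less the 4-pyridyl member's, the gap is +4.7 kcal/mol in the gas phase and +4.5 kcal/mol in the conductor-like model of toluene, a move of 0.2 kcal/mol.

For the 150 pairs counted in this class, which 150 reactions make up, the median size of a barrier's move is 0.4 kcal/mol, that of a gap's move 0.3 kcal/mol; 0.6 kcal/mol or less is the move of eight gaps in ten; of the 98 pairs with a called gap in the gas phase the order is the same in the conductor-like model of toluene for 92, the other way round for none and too close to call for 6; this pair is among those counted.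

With a further pair of the class in view, the gap in the gas phase stands for the gap in the conductor-like model of toluene, give or take 0.6 kcal/mol in eight cases of ten; the barriers themselves move somewhat further: 0.4 kcal/mol in the median against 0.3 kcal/mol, less than twice as far; how true the continuum model is lies outside these numbers.

Worked on this pair: a move of 0.2 kcal/mol, within the allowance of 0.6 kcal/mol; the order of the two holds, with the 4-pyridyl member the lower in the gas phase as in the conductor-like model of toluene.

How often such an estimate holds was counted on some computed cases of the class; for further cases it may hold less often.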